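This case starts from what a forecaster had in hand: the structures of the reactants and of the product, the bonds that change, the level and the medium. It had no number of the calculation, no geometry of a saddle point and no energy.

The step as drawn is `Clc1cccc([C:8]#[N+:7][O-:6])c1.CCO[C:5]#[CH:4]>>CCO[c:5]1[o:6][n:7][c:8](-c2cccc(Cl)c2)[cH:4]1`. As drawn, from left to right, this step is a 1,3-dipolar cycloaddition of a nitrile oxide to an alkyne. Partner A is `[O-:6][N+:7]#[C:8]c1cccc(Cl)c1`, which bears O6, N7 and C8, and partner B is `[CH:4]#[C:5]OCC`, which bears C4 and C5. In the drawing, C8 carries the chlorophenyl ring and is bonded to N7, which is bonded to O6. In partner B, C5 carries the ethoxy group and C4 carries the hydrogen. Two bonds form, C8-C4 and O6-C5, and these close a ring of five atoms that holds O6, N7, C8, C4 and C5.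

The forecaster reasoned that the ethoxy group would raise the electron density at C4 and make it the nucleophilic end of the alkyne. It reasoned that C8 would be the electrophilic end of the dipole, so C8-C4 should be the shorter forming bond and O6-C5 the longer. The forecaster thought the ethoxy group should make the alkyne a good donor partner, and it expected a modest orbital gap. It thought the chlorine on the ring should slightly lower the orbital energies of the dipole. It expected the dipole to bend appreciably, and it judged the barrier from these points. The forecaster reasoned that a strongly exothermic step should have an early transition state.

Start with the contact between the two carbon termini. The optimised saddle point has C8-C4 measuring 2.14 Å at the transition state. The forecast of 2.15 Å for C8-C4 was 0.01 Å too long, which counts as a hit. On the oxygen side, the same structure shows O6-C5 measuring 2.79 Å. The forecast of 2.45 Å for O6-C5 was 0.34 Å too short. The finished ring of the product, for comparison, has C8-C4 measuring 1.43 Å at the product end of the path and O6-C5 measuring 1.34 Å.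

How far have the bonds travelled by the saddle point? For this question and for the charges, the charges are IAO charges and the bond orders are of Wiberg's kind, in the IAO basis, at B3LYP-D3(BJ)/def2-SVP. In the calculation the saddle point holds a C8-C4 bond order of 0.29 at the transition state and an O6-C5 bond order of 0.12. Within the two partners, the same structure has an N7-O6 bond order of 1.39, a C8-N7 bond order of 2.07 and a C4-C5 bond order of 2.44. In terms of progress, C8-C4 has covered 24% of the way to its product bond order, and O6-C5 has covered 10% of the way to its product bond order. The two forming bonds have made 17% of their change in bond order on average. The blind forecast that the transition state would be early holds: the transition state is early. As for the course of the path, the path runs in one stage, and along the path C8-C4 changes before O6-C5.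

The orbitals of the separated partners offer a further view: the gap from the HOMO of partner B to the LUMO of partner A at B3LYP-D3(BJ)/def2-SVP, 4.7 eV, is smaller than the gap from the HOMO of partner A to the LUMO of partner B at B3LYP-D3(BJ)/def2-SVP, 8.0 eV. Turning to charge, partner B has given up 0.10 e of charge at the transition state, and partner A has taken up 0.10 e of charge at the transition state.

What remains is the energy. What follows is electronic energy at ωB97M-V/def2-TZVP on geometries from B3LYP-D3(BJ)/def2-SVP in the gas phase, with each barrier counted from the separated molecules, wherever nothing else is named. Between the two sides of the step, the calculation has a reaction energy that comes to -95.0 kcal/mol in electronic energy between the separate, relaxed molecules of the two sides at ωB97M-V/def2-TZVP//B3LYP-D3(BJ)/def2-SVP in the gas phase. The cost of reaching the saddle point divides between the partners, and the electronic distortion energy of partner A at B3LYP-D3(BJ)/def2-SVP in the gas phase, 15.5 kcal/mol, is larger than that of partner B, 5.9 kcal/mol. The 15.5 kcal/mol of electronic energy to distort partner A, the 5.9 kcal/mol of electronic energy to distort partner B and the electronic interaction energy of -14.2 kcal/mol between them add up to the barrier of 7.2 kcal/mol in electronic energy above the separated molecules at B3LYP-D3(BJ)/def2-SVP in the gas phase. Several functionals can be compared on this one saddle point. Keeping the structures of the saddle point and of the minima on both sides as B3LYP-D3(BJ)/def2-SVP gave them, the barrier in electronic energy above the separated molecules in the gas phase is 7.2 kcal/mol at B3LYP-D3(BJ)/def2-SVP, 11.1 kcal/mol at B3LYP/6-31G(d), 13.2 kcal/mol at M06-2X/6-311+G(d,p), 10.0 kcal/mol at PBE0-D3(BJ)/def2-TZVP and 13.1 kcal/mol at ωB97M-V/def2-TZVP. The blind forecast of 12.0 kcal/mol for the barrier in electronic energy above the separated molecules at ωB97M-V/def2-TZVP//B3LYP-D3(BJ)/def2-SVP in the gas phase was 1.1 kcal/mol too low, which counts as a hit.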